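`CC(C)[C:5]1=[C:6](C(F)(F)F)[CH2:2][N:4]=[N:1][CH2:8]1`

Which bonds, among C2-N4, C8-N1, C2-C6, C5-C8, N1-N4 and C5-C6, have to be made or broken in `CC(C)[C:5]1=[C:6](C(F)(F)F)[CH2:2][N:4]=[N:1][CH2:8]1>>CC(C)[C:5]([C:6](C(F)(F)F)=[CH2:2])=[CH2:8].[N:4]#[N:1]`? The step drawn here, read from left to right, is a retro-Diels-Alder loss of dinitrogen from a 3,6-dihydropyridazine to a diene.

Take the reactant, `CC(C)[C:5]1=[C:6](C(F)(F)F)[CH2:2][N:4]=[N:1][CH2:8]1`, and walk round its six-membered ring: C5, C6, C2, N4, N1, C8, and back to C5. That makes four carbons and two nitrogens. What does each ring atom carry? C5 bears an isopropyl group and C6 bears a trifluoromethyl group, and these two neighbouring carbons share the double bond between carbons. C2 and C8 are methylene carbons with two hydrogens each. C2 is joined to C6 on one side and to N4 on the other, while C8 is joined to C5 and to N1. N1 and N4 are linked by a double bond and bear no hydrogen.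

Which bonds break? Two of them: C2-N4 and C8-N1, the links from the methylene carbons to the nitrogens. Does any pair of atoms that was apart in the reactant become bonded? You can check every atom of the drawing, and the answer is no: the other changes are changes of order in bonds already drawn.

Now look at what is new in the products. N1-N4 rises to a triple bond and stands alone as dinitrogen, `N#N`. The carbon fragment is `[CH2:8]=[C:5]([C:6](=[CH2:2])C(F)(F)F)C(C)C`, an open chain with no ring: C2-C6 rises to a double bond, C5-C8 rises to a double bond, and C5-C6 drops to a single bond. C2 and C8 are now methylene ends, and C5 and C6 keep the isopropyl and trifluoromethyl groups.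

B3LYP-D3(BJ)/def2-SVP, gas phase, for energies, geometries and harmonic frequencies alike; in this class one molecule passes through the saddle point, and both barriers count from the reactant at its lowest located minimum. Vibrations keep half a quantum each even at absolute zero: the zero-point energy; its change on the way to the saddle point goes into the barrier. 10.7 kcal/mol in electronic energy, 9.0 kcal/mol with zero-point energy: a correction of -1.7 kcal/mol. In the 337 reactions counted for this class the median correction is -1.8 kcal/mol, four in five from -2.0 kcal/mol to -1.6 kcal/mol. What to try on a further reaction of the class: take off 1.8 kcal/mol, allow a margin of 0.2 kcal/mol; at least four cases in five stayed inside that. What the median correction gives here, 8.9 kcal/mol, misses the computed 9.0 kcal/mol by 0.1 kcal/mol: inside the margin.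

How often such an estimate holds was counted on some computed cases of the class; for further cases it may hold less often.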